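`COC(=O)C[C:4]1=[N:3][C@H:8](C)[CH2:7]1`

What does it cost in enthalpy to cut C7-C8 and open the ring?

The step is drawn as `COC(=O)C[C:4]1=[N:3][C@H:8](C)[CH2:7]1>>COC(=O)C[C:4](/[N:3]=[CH:8]/C)=[CH2:7]`.

The step drawn here, read from left to right, is a four-electron ring opening of a 1-azetine.

Which bonds have to change? The reactant is drawn with a four-membered ring of one nitrogen and three carbons. C7-C8 breaks, and no other bond is lost. C7-C4 rises to a double bond. N3-C8 rises to a double bond. C4-N3 drops to a single bond. The one double bond of the ring thus gives way to two double bonds in an open chain, with N3 between C4 and C8.

What sits on these atoms? C4 bears a methylene that leads on to the ester group, so the ester group stands outside the ring, one carbon away from C4. C8 bears a methyl group and one hydrogen, and it is the stereocentre of the ring. C7 is a methylene with two hydrogens. N3 bears no substituent.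

How long is the breaking bond at the saddle point? The optimised reactant has C7-C8 at 1.56 Å at the reactant end of the path, and the optimised saddle point has C7-C8 at 2.11 Å at the transition state.

Does a stretched ring bond come with the two new double bonds already taking shape? To answer in bond orders: the charges are IAO charges and the bond orders are of Wiberg's kind, in the IAO basis, at B3LYP-D3(BJ)/def2-SVP. The structure at the top of the path has a bond order of 0.57 for C7-C8 at the transition state, and C7-C8 has made 44% of its change in bond order. The three remaining bonds stand at a bond order of 1.33 for C7-C4, a bond order of 1.32 for N3-C8 and a bond order of 1.55 for C4-N3.

Where between reactant and product does this structure stand? The transition state is central.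

Does anything interrupt the way there, such as an intermediate? The path has a single stage.

How do the two ends of the breaking bond carry charge along the way? The path opens with C7 with a charge of -0.30 e at the reactant end of the path and C8 with a charge of 0.03 e. The transition state has C7 with a charge of -0.36 e at the transition state and C8 with a charge of 0.07 e.

That leaves the cost asked about at the start. Unless something else is named, an energy here is an enthalpy at ωB97M-V/def2-TZVP on geometries from B3LYP-D3(BJ)/def2-SVP in the gas phase, and a barrier is counted from the minimum at the reactant end of the path. The calculation gives a barrier of 33.6 kcal/mol in enthalpy above the minimum at the reactant end of the path at ωB97M-V/def2-TZVP//B3LYP-D3(BJ)/def2-SVP in the gas phase.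

And where does the step end, with the open chain `C=C(CC(=O)OC)/N=C/C` in hand? The calculation puts the step at a -3.8 kcal/mol reaction energy in enthalpy between the minima at the two ends of the path at ωB97M-V/def2-TZVP//B3LYP-D3(BJ)/def2-SVP in the gas phase.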